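`[H]/[O+:7]=[C-:5]/[C:6](=C)/[C:1](C)=N/C`

Bonds to make and break: C5-C1 and C1-C6 in `[H]/[O+:7]=[C-:5]/[C:6](=C)/[C:1](C)=N/C>>C=[C:6]=[C:5]([OH:7])/[C:1](C)=N/C`. Sorted by what happens to the bonds, this step stands with steps that start from one molecule, from a public data set, recomputed alike, in which likewise a carbon-carbon bond forms, a carbon-carbon bond breaks, a carbon-carbon single bond becomes a double bond and a carbon-oxygen double bond becomes a single bond. The sorting looks at the changing bonds and at which of them share an atom, at nothing beyond in the molecule; the members hold up to 10 non-hydrogen atoms. Start with the reactant. C5 has two neighbours, O7 and C6, and bears no hydrogen; it carries the formal negative charge and is double-bonded to O7. O7 carries the formal positive charge and a single hydrogen. C6 is the branch point, with a double bond to a methylene end and single bonds to C5 and C1. C1 bears a methyl group and a double bond to a nitrogen, and that nitrogen bears a methyl group of its own. Now the changes. C1 moves from C6 to C5: C1-C6 breaks and C5-C1 forms. C5-O7 drops to a single bond, and the formal charges on O7 and C5 are gone. C5-C6 rises to a double bond. At the saddle point C1, C5 and C6 form a three-membered ring, with O7 outside it. In the product C6 carries two double bonds, one to the methylene end and one to C5, and C5 bears a hydroxyl group and C1. Geometries from B3LYP-D3(BJ)/def2-SVP; on them electronic energies in the gas phase, barriers from the minimum at the reactant end of the path. Between B3LYP/def2-SVP and B3LYP-D3(BJ)/def2-SVP this step's barrier moves by +0.1 kcal/mol: from 23.4 kcal/mol to 23.5 kcal/mol. Its class, 62 steps computed alike, has a median of +0.1 kcal/mol for that change, with eight of ten from -0.1 kcal/mol to +0.5 kcal/mol: this step lies inside that span. A small median move, +0.1 kcal/mol: the allowance is what to mind; for a next step computed alike expect the barrier at B3LYP-D3(BJ)/def2-SVP within 0.4 kcal/mol of its barrier at B3LYP/def2-SVP plus the class's median: in the class itself that held for eight of ten or more of the steps. This step's own barriers, 23.4 kcal/mol at B3LYP/def2-SVP and 23.5 kcal/mol at B3LYP-D3(BJ)/def2-SVP, differ by 0.1 kcal/mol; adding the median gives 23.5 kcal/mol and leaves 0.0 kcal/mol: within the allowance. This step belongs to the 62 steps counted.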